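I start at the reactant end, with every bond still as drawn. The molecule is `CN[C:6]12N[N:2]1[CH:7]=[CH:5]2`. C6 carries the methylamino group. C6 is also bonded to the ring nitrogen that bears a hydrogen, to N2 and to C5. N2 is bonded to that same nitrogen, to C6 and to C7. C7 and C5 share a double bond. I read two small rings off this drawing. One holds three atoms: C6, N2 and the nitrogen with the hydrogen. The other holds four atoms: C6, N2, C7 and C5. The two rings share the edge C6-N2.

Now the product end: `CN[c:6]1[nH][n:2][cH:7][cH:5]1`. Here I find one ring of five atoms. I walk around it: C6, the nitrogen with its hydrogen, N2, C7, C5, and back to C6. The shared edge is gone. C6-N2 breaks. That is the only bond as drawn that is cut, and nothing new forms. The other ring bonds between C6, C5, C7 and N2 stay in place as links.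

I write down what is open. How long is C6-N2 at points along the way? How much bond order does it still hold there? Where on the path does the transition state lie? How high is the barrier? Does the path run in one stage or in several?

I fix my conventions before I take any number. For the energies, the level is B3LYP-D3(BJ)/def2-SVP in the gas phase and the energies are given in electronic energy, unless something else is named; a barrier is counted from the minimum at the reactant end of the path. For the bonds, the bond orders are of Wiberg's kind, in the IAO basis.

I step onto the path near its reactant end and look only at the shared edge. In the calculation, 4% into the stretch of the path in which the bonds change, the electronic energy at B3LYP-D3(BJ)/def2-SVP in the gas phase stands at 1.7 kcal/mol above the minimum at the reactant end of the path; C6-N2 is 1.55 Å long (bond order 0.81).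

Next I look for the top. By the computed path, the transition state lies at 56% of the stretch of the path in which the bonds change. As for its character, judged by how far the bond changes have come, the transition state is central. I want the shared edge at that very place. There, 56% into the stretch of the path in which the bonds change, the electronic energy at B3LYP-D3(BJ)/def2-SVP in the gas phase stands at 7.7 kcal/mol above the minimum at the reactant end of the path; C6-N2 is 1.80 Å long (bond order 0.49).

The height comes next. The path's own top gives a barrier of 7.7 kcal/mol in electronic energy above the minimum at the reactant end of the path at B3LYP-D3(BJ)/def2-SVP in the gas phase. A second energy on the same geometries yields a barrier of 9.9 kcal/mol in electronic energy above the minimum at the reactant end of the path at ωB97M-V/def2-TZVP//B3LYP-D3(BJ)/def2-SVP in the gas phase.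

One question concerned the stages. On that, the path has a single stage.

I move on past the top, toward the five-membered ring. I keep my eye on the same two atoms, C6 and N2, and on the energy. At this place, 73% into the stretch of the path in which the bonds change, the electronic energy at B3LYP-D3(BJ)/def2-SVP in the gas phase stands at 6.6 kcal/mol above the minimum at the reactant end of the path; C6-N2 is 1.88 Å long (bond order 0.36).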